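`CC[C:1]#[N+:7][CH2-:9].Clc1cccc([C:5]#[N:6])c1>>CC[C:1]1=[N:7][CH2:9][N:6]=[C:5]1c1cccc(Cl)c1`

`CC[C:1]#[N+:7][CH2-:9].COC[C:5]#[N:6]>>CC[C:1]1=[N:7][CH2:9][N:6]=[C:5]1COC`

Taken from left to right as drawn, the one reaction is a 1,3-dipolar cycloaddition of a nitrile ylide to a cyano group and so is the other.

Each reaction has the same nitrile ylide on its left-hand side, `CC[C:1]#[N+:7][CH2-:9]`: an ethyl group on C1, C1 triply bonded to N7, and N7 carrying the methylene end C9. Beside it stands a nitrile with its cyano group C5-N6. In the 3-chlorophenyl member that nitrile is `Clc1cccc([C:5]#[N:6])c1`; in the methoxymethyl member it is `COC[C:5]#[N:6]`. Each right-hand side is a single molecule built on a five-membered ring that runs C1, N7, C9, N6, C5. Two new bonds close that ring: C1-C5 and C9-N6. No pair of atoms bonded on the left-hand side stands apart on the right-hand side. C5-N6 and C1-N7 are each a triple bond on the left-hand side and a double bond on the right-hand side. The group that changes stands on C5 on each side, and C5 is itself an atom whose bonds change. In the 3-chlorophenyl member, a ring carbon of the benzene ring is attached to C5, with the chlorine further off on that ring. In the methoxymethyl member, a methylene carbon is attached to C5, with the ether oxygen and its methyl further off.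

A reaction energy is, for both members, the difference between the separate, relaxed molecules of the two sides, left-hand side subtracted from right-hand side; a difference of 1.0 kcal/mol or less is too close to call; above that, the lower reaction energy is the more negative or less positive one; structures are not part of the comparison: reactants and products are those optimised at B3LYP-D3(BJ)/def2-SVP for both levels; neither the kind of energy nor the medium changes: each number is an electronic reaction energy in the gas phase.

The 3-chlorophenyl member has a reaction energy of -56.5 kcal/mol at B3LYP/def2-SVP, the methoxymethyl member one of -59.0 kcal/mol; the two differ by 2.5 kcal/mol, with the methoxymethyl member the lower.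

For the reaction energy at B3LYP-D3(BJ)/def2-SVP the calculation returns -63.3 kcal/mol for the 3-chlorophenyl member and -64.5 kcal/mol for the methoxymethyl member: a difference of 1.2 kcal/mol, and the methoxymethyl member lies lower.

Subtracting the 3-chlorophenyl member's reaction energy from the methoxymethyl member's gives the energy of a formal exchange: the methoxymethyl member's reaction forwards, the 3-chlorophenyl member's backwards.

On going from B3LYP/def2-SVP to B3LYP-D3(BJ)/def2-SVP the reaction energy of the 3-chlorophenyl member shifts by -6.8 kcal/mol, the one of the methoxymethyl member by -5.5 kcal/mol; the difference between the two changes by 1.3 kcal/mol, from -2.5 kcal/mol to -1.2 kcal/mol.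

In this class, where 38 pairs of 30 reactions are counted, this change of level shifts a reaction energy by 6.1 kcal/mol and the difference within a pair by 0.9 kcal/mol, median sizes; in eight pairs out of ten the difference changes by at most 1.8 kcal/mol; of 31 pairs with a lower member at B3LYP/def2-SVP, that member is still the lower at B3LYP-D3(BJ)/def2-SVP in 21, the other one in 1, and the call is too close in 9; this pair was itself counted.

For a pair of the class that was not counted, take the difference at B3LYP-D3(BJ)/def2-SVP to be its value at B3LYP/def2-SVP: within 1.8 kcal/mol of that value eight times out of ten; in 21 of the 31 ranked pairs the lower member stays the same; one reaction energy alone shifts by 6.1 kcal/mol in the median, at least double the 0.9 kcal/mol of a difference; agreement between the two settings is counted; the accuracy of either level is a separate matter.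

This pair: a change of 1.3 kcal/mol in the difference, within the 1.8 kcal/mol that covers eight pairs in ten; the methoxymethyl member stays the lower member, at B3LYP/def2-SVP and at B3LYP-D3(BJ)/def2-SVP.

How often such an estimate holds was counted on some computed cases of the class; for further cases it may hold less often.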